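In the diene `[CH2:5]=[CH:8]/[CH:7]=[CH:3]/Cl` a chlorine atom sits on the terminal carbon C3, while the other terminus, C5, is an unsubstituted methylene end; C7 and C8 are the inner carbons. In the partner `CO[C:1]1=[CH:2]CCC1=O` the reacting double bond C1-C2 lies inside a five-membered ring. C1 bears the methoxy group and is bonded to the carbonyl carbon, and C2 carries one hydrogen and a ring methylene group. The labelled reaction is `Cl/[CH:3]=[CH:7]/[CH:8]=[CH2:5].CO[C:1]1=[CH:2]CCC1=O>>CO[C@@:1]12C(=O)CC[C@@H:2]1[C@H:3](Cl)[CH:7]=[CH:8][CH2:5]2`. Two bonds form, C5-C1 and C3-C2. C5-C8, C7-C3 and C1-C2 each drop to a single bond, and C8-C7 rises to a double bond. The product `CO[C@:1]12[CH2:5][CH:8]=[CH:7][C@@H:3](Cl)[C@H:2]1CCC2=O` therefore holds a new six-membered ring joined to the old five-membered ring along C1-C2, with the chlorine-bearing C3 next to C2 and the methoxy group at the ring junction C1. At the saddle point the reacting atoms form a ring of six atoms, and the arrangement is endo. The saddle point and the minima on both sides were optimised at B3LYP-D3(BJ)/def2-SVP in the gas phase; each further level is a single point on those structures. How high is the barrier at the level of the geometries, and what does each further level give for the same structures? The convention comes before any energy: unless something else is named, an energy here is an electronic energy at B3LYP-D3(BJ)/def2-SVP in the gas phase, and a barrier is counted from the separated molecules. At the geometries' own level the calculation finds a barrier in electronic energy above the separated molecules at B3LYP-D3(BJ)/def2-SVP in the gas phase that comes to 11.9 kcal/mol. The single points at a second level yield a barrier in electronic energy above the separated molecules at B3LYP/6-31G(d)//B3LYP-D3(BJ)/def2-SVP in the gas phase that comes to 24.8 kcal/mol. The remaining level returns a barrier in electronic energy above the separated molecules at B3LYP-D3(BJ)/def2-TZVP//B3LYP-D3(BJ)/def2-SVP in the gas phase that comes to 17.5 kcal/mol.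

What does the reaction energy come to at each level? The optimised structures have a -38.1 kcal/mol reaction energy in electronic energy between the separate, relaxed molecules of the two sides at B3LYP-D3(BJ)/def2-SVP in the gas phase. Next comes a -24.4 kcal/mol reaction energy in electronic energy between the separate, relaxed molecules of the two sides at B3LYP/6-31G(d)//B3LYP-D3(BJ)/def2-SVP in the gas phase. The last of the three is a -28.6 kcal/mol reaction energy in electronic energy between the separate, relaxed molecules of the two sides at B3LYP-D3(BJ)/def2-TZVP//B3LYP-D3(BJ)/def2-SVP in the gas phase.

How far does each barrier stand from that of the geometries' own level? As computed, going from B3LYP-D3(BJ)/def2-SVP to B3LYP/6-31G(d)//B3LYP-D3(BJ)/def2-SVP, in electronic energy in the gas phase, raises the barrier, counted from the separated molecules, by 12.9 kcal/mol. For the remaining level, going from B3LYP-D3(BJ)/def2-SVP to B3LYP-D3(BJ)/def2-TZVP//B3LYP-D3(BJ)/def2-SVP, in electronic energy in the gas phase, raises the barrier, counted from the separated molecules, by 5.7 kcal/mol. Outside that comparison, ωB97M-V/def2-TZVP, which benchmarks usually find more accurate, gives this step a barrier of 20.6 kcal/mol and a reaction energy of -38.9 kcal/mol on the same geometries.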